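Which bonds change in the step `C[CH:6]=[C:7]=O.O=[C:1]=[CH:4]C(F)(F)F>>C[C@H:6]1[C:7](=O)[C@H:4](C(F)(F)F)[C:1]1=O`, and what does its computed barrier say of a further step of its class? The step drawn here, read from left to right, is a [2+2] cycloaddition of two ketenes to a cyclobutane-1,3-dione. The bonds C6-C1 and C7-C4 have to form, and no bond has to break. C6-C7 drops to a single bond, and C4-C1 drops to a single bond. In the methyl-bearing ketene, C6 carries the methyl group and one hydrogen, and C7 is the central carbon, joined to oxygen. In the trifluoromethyl-bearing ketene, C4 carries the trifluoromethyl group and one hydrogen, and C1 is the central carbon, joined to oxygen. Each new bond joins the central carbon of one ketene to the substituted end of the other. The product is a four-membered ring of carbon atoms, with the carbonyl carbons C1 and C7 opposite each other and C6 opposite C4. It is drawn with a defined configuration at C6 and at C4. A solvent model enters by single points alone, on the geometries optimised in the gas phase; each barrier stands above the separated molecules; barriers are told in electronic energy, at B3LYP-D3(BJ)/def2-SVP. For this step a barrier of 12.6 kcal/mol in the gas phase stands beside one of 3.9 kcal/mol in a conductor-like polarizable continuum model of acetonitrile: a change of -8.7 kcal/mol. Across the 45 steps counted in this class, the barrier shifts by a median of -4.7 kcal/mol, in eight of ten steps by -6.5 kcal/mol to -3.3 kcal/mol; this step, itself not counted, lies below that span. Should a further step of the class come up, the barrier in the conductor-like model of acetonitrile is estimated as the one in the gas phase less 4.7 kcal/mol, in most cases within 1.8 kcal/mol (so far does the span reach from its median); no error of a continuum model is in that margin, only the spread of the shift. This step's barrier by the rule is 12.6 kcal/mol less 4.7 kcal/mol, which is 7.9 kcal/mol; the barrier computed in the conductor-like model of acetonitrile is 3.9 kcal/mol, and that leaves 4.0 kcal/mol, outside the margin; had nothing been taken off, 8.7 kcal/mol would lie between the two.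

How often such an estimate holds was counted on some computed cases of the class; for further cases it may hold less often.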